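The propanoyl member: `CCC(=O)c1cccc[c:1]1[O:4]/[C:2](C)=[N:6]/C>>CCC(=O)c1cccc[c:1]1[N:6](C)[C:2](C)=[O:4]`. The ethyl member: `CCc1cccc[c:1]1[O:4]/[C:2](C)=[N:6]/C>>CCc1cccc[c:1]1[N:6](C)[C:2](C)=[O:4]`. As drawn, from left to right, either reaction is a Chapman rearrangement.

The two structures differ at one place: the propanoyl member carries a propanoyl group on the benzene ring where the ethyl member carries an ethyl group. That group stands on the ring carbon adjacent to C1, ortho to O4, so it sits next to a reacting atom and is bonded to none of the labelled atoms itself. In the propanoyl member, the ring-bound atom of the group is a ketone carbonyl carbon that also bears an ethyl chain; in the ethyl member, it is a methylene carbon that bears a methyl group. Each reactant is an aryl imidate: the ring carbon C1 is bonded to O4, O4 is bonded to C2, and C2 carries a methyl group and a double bond to N6, which bears a methyl group of its own. In both reactions, C1 exchanges O4 for N6 as its partner: the C1-N6 bond forms and the C1-O4 bond breaks. The C2-N6 bond drops to a single bond, and O4-C2 rises to a double bond. Each product is a tertiary amide: N6 carries the aryl ring, a methyl group and an acetyl group built from C2, O4 and the methyl group on C2. The varied group stays intact and ends ortho to N6.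

Either member's barrier starts from the reactant at its lowest located minimum; the numbers compared are electronic energies at B3LYP-D3(BJ)/def2-SVP; two barriers that lie 1.0 kcal/mol or less apart count as too close to call; no structure is optimised anew in the solvent model: the geometries are the gas-phase ones. In the gas phase one finds a barrier of 33.7 kcal/mol for the propanoyl member and of 41.2 kcal/mol for the ethyl member: the two lie 7.5 kcal/mol apart, and the propanoyl member has the lower barrier. In a conductor-like polarizable continuum model of toluene the barrier is 33.4 kcal/mol for the propanoyl member and 40.5 kcal/mol for the ethyl member; the propanoyl member's is the lower by 7.1 kcal/mol. The barriers move by -0.3 kcal/mol for the propanoyl member and by -0.7 kcal/mol for the ethyl member between the gas phase and the conductor-like model of toluene; taken as the ethyl member's barrier less the propanoyl member's, the gap is +7.5 kcal/mol in the gas phase and +7.1 kcal/mol in the conductor-like model of toluene, a move of 0.4 kcal/mol. For the 178 pairs counted in this class, which 132 reactions make up, by size, the median move is 1.1 kcal/mol for a barrier and 0.4 kcal/mol for a gap, and eight gaps of ten move by 0.8 kcal/mol or less; among the 99 pairs with a called gap in the gas phase the order is the same in the conductor-like model of toluene for 85, the other way round for none and too close to call for 14; this pair is among those counted. Where a further pair of the class comes in, the estimate of the gap in the conductor-like model of toluene is the gap in the gas phase, to within 0.8 kcal/mol in eight cases of ten; against a gap's 0.4 kcal/mol, a barrier's own median move is 1.1 kcal/mol: twice as much or more; what is counted is what the change of medium does to a pair's gap, not the error of the continuum model. Here the gap moves by 0.4 kcal/mol, which is within the allowance of 0.8 kcal/mol; and the order stands: the lower barrier is the propanoyl member's in the gas phase and in the conductor-like model of toluene.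

How often such an estimate holds was counted on some computed cases of the class; for further cases it may hold less often.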